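In `CC(C)O[C:5](/[CH:4]=[CH:1]\[CH:7]=[CH2:2])=[C:9]=O>>CC(C)O[C:5]1=[CH:4][CH:1]=[CH:7][CH2:2][C:9]1=O`, C5 carries the isopropoxy group through its oxygen and is doubly bonded to C9, the central carbon of the ketene, which bears the second oxygen. On its other side C5 is joined to C4, and from there the chain runs through C1 and C7 to C2, a methylene end. C4, C1 and C7 each carry one hydrogen and no other group.

As drawn, from left to right, this step is a six-electron ring closure of a dienylketene to a cyclohexa-2,4-dienone.

Setting the two sides against each other, C9-C2 forms, the one new bond of the step. C5-C4 and C1-C7 rise to double bonds, while C9-C5, C4-C1 and C7-C2 drop to single bonds. The drawn structures leave four things open. How high is the saddle point between them? From which point is that height counted? How much of the number depends on the level of theory? And where does the step end in energy?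

Before any height can be quoted, its terms have to be known: barriers are counted from the reactant at its lowest located minimum; unless something else is named they are given in electronic energy, in the gas phase, at ωB97M-V/def2-TZVP//B3LYP-D3(BJ)/def2-SVP. The calculation finds a barrier of 8.5 kcal/mol in electronic energy above the reactant at its lowest located minimum at ωB97M-V/def2-TZVP//B3LYP-D3(BJ)/def2-SVP in the gas phase for the saddle point.

Is that zero the point where the path itself begins? What does the barrier come to from the start of the path? The same saddle point carries a barrier of 4.9 kcal/mol in electronic energy above the minimum at the reactant end of the path at ωB97M-V/def2-TZVP//B3LYP-D3(BJ)/def2-SVP in the gas phase.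

Now the level of theory. What do other levels give for the same structures? Keeping the structures of the saddle point and of the minima on both sides as B3LYP-D3(BJ)/def2-SVP gave them, the barrier in electronic energy above the reactant at its lowest located minimum in the gas phase is 7.3 kcal/mol at B3LYP-D3(BJ)/def2-SVP, 7.6 kcal/mol at B3LYP-D3(BJ)/def2-TZVP, 9.6 kcal/mol at M06-2X/def2-TZVP, 6.6 kcal/mol at PBE0-D3(BJ)/def2-TZVP and 8.5 kcal/mol at ωB97M-V/def2-TZVP.

The reference for each comparison is the level that produced the geometries. How far does each of the others move the barrier from there? In electronic energy in the gas phase, the change from B3LYP-D3(BJ)/def2-SVP to B3LYP-D3(BJ)/def2-TZVP//B3LYP-D3(BJ)/def2-SVP moves the barrier, counted from the reactant at its lowest located minimum, by 0.3 kcal/mol, which counts as about the same. One step on, in electronic energy in the gas phase, the change from B3LYP-D3(BJ)/def2-SVP to PBE0-D3(BJ)/def2-TZVP//B3LYP-D3(BJ)/def2-SVP moves the barrier, counted from the reactant at its lowest located minimum, by 0.6 kcal/mol, which counts as about the same. In the remaining comparison, in electronic energy in the gas phase, the change from B3LYP-D3(BJ)/def2-SVP to M06-2X/def2-TZVP//B3LYP-D3(BJ)/def2-SVP raises the barrier, counted from the reactant at its lowest located minimum, by 2.3 kcal/mol.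

That leaves the end of the step. The path ends with a reaction energy in electronic energy between the minima at the two ends of the path at ωB97M-V/def2-TZVP//B3LYP-D3(BJ)/def2-SVP in the gas phase that comes to -38.6 kcal/mol. The calculation adds a reaction energy in electronic energy between the minima at the two ends of the path at B3LYP-D3(BJ)/def2-SVP in the gas phase that comes to -38.0 kcal/mol.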